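The drawing to read is `C1=C([C@]2(Cc3ccccc3)Cc3ccccc3[C@@H]2[OH:1])CCc2ccccc21.Cn1cc[n+:2]([C:3](C)=O)c1.CC(=O)[O-:9]>>C[C:3](=O)[O:1][C@H]1c2ccccc2C[C@@]1(Cc1ccccc1)C1=Cc2ccccc2CC1.CC(=O)[OH:9].Cn1cc[n:2]c1`. On the left, the substrate is a secondary alcohol, with O1 bearing H1. Its alcohol carbon sits in a five-membered ring fused to a benzene ring. The neighbouring quaternary carbon carries a benzyl group and a dihydronaphthyl group. In the acetyl methylimidazolium, C3 carries a methyl group and a carbonyl oxygen and is joined to N2 of a positively charged ring. O9 is the charged oxygen of the acetate. On the right, O1 is bonded to C3 in an ester, the former H1 sits on O9 in acetic acid, and N2 belongs to a neutral methylimidazole. Reading across, O1-C3 and H1-O9 form, while C3-N2 and O1-H1 break.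

In kind, the step is an acyl transfer from an acyl imidazolium ion to an alcohol, with a carboxylate taking the proton.

The forecaster saw the drawings, the bonds that change, the method and the questions, but no number. The forecaster expected the reactants to be a tightly bound ion pair in the gas phase. It reasoned that part of that stabilisation would have to be given up as the charges are neutralised. The forecaster thought the acetyl imidazolium should be a very strong electrophile. It reasoned that acetate should make the hydroxyl strongly nucleophilic as the proton moves. The forecaster thought the groups beside the alcohol carbon should make the approach to C3 harder than for a simple secondary alcohol. It reasoned that the ring should pull those groups back somewhat, and that this should limit the penalty. The forecaster judged these effects together to reach a figure for the barrier.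

The forecaster expected substantial bonding of O1 to C3 at the saddle. It reasoned that the crest should come as the tetrahedral centre forms, and that the cationic ring should be a good leaving group. The forecaster concluded that C3-N2 should be clearly stretched. It argued that an alkoxide-like oxygen could not attack without strong deprotonation. It reasoned that the alcohol oxygen should become more acidic once bound to the cationic acyl carbon. The forecaster expected H1 to have moved largely onto O9.

Now for the computed picture. The origin of both energies and geometries is the neural network potential OrbMol v2. The potential imitates ωB97M-V with def2-TZVPD. A small network taught on like steps at the potential's target DFT level corrected each electronic energy. For the energies here, barriers count from the reactant-side minimum, as gas-phase electronic energy; at the start of the path the molecules lie together as a single complex. The overall balance of the step is a reaction energy that comes to -21.7 kcal/mol from start to end of the path, the products lying together as one complex. The climb comes out as a 6.6 kcal/mol barrier. The blind forecast of 13.0 kcal/mol for the barrier lay 6.4 kcal/mol too high. The start is one located arrangement of the partners, in one conformer, which need not be the lowest.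

Next, the bonds themselves. For the bond orders below, Wiberg bond orders come from GFN2-xTB. The link between the acetyl group and the ring shows C3-N2 at 1.46 Å at the path's start and C3-N2 measuring 1.51 Å at the saddle point. The guess of 1.70 Å for C3-N2 came out 0.19 Å too long. The bond-order count for that link gives C3-N2 with a bond order of 0.84.

The new ester link appears with O1-C3 at 1.36 Å at the product end and O1-C3 measuring 2.00 Å at the saddle point. Its bond-order entry is O1-C3 with a bond order of 0.30.

Then the proton. Its old bond to the alcohol oxygen shows O1-H1 at 0.99 Å at the start of the path and O1-H1 measuring 1.19 Å in the transition structure. The matching bond-order entry is O1-H1 with a bond order of 0.43. On the acetate side, the computation returns H1-O9 with a bond order of 0.40. The proton's new bond appears with H1-O9 measuring 0.98 Å at the product end and H1-O9 measuring 1.23 Å in the transition structure. The guess of 1.15 Å for H1-O9 ended up 0.08 Å too short. Zero-point energy is not part of the electronic energies, and a hydrogen moves in this step. The path ends with the imidazole off the carbon, and a shallow adduct in between cannot be ruled out at the reference level.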